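The first thought on seeing `O=[N+]([O-])c1ccc([C:6]#[N+:1][CH2-:7])cc1.N#CC[C:5]#[CH:9]>>N#CC[C:5]1=[CH:9][CH2:7][N:1]=[C:6]1c1ccc([N+](=O)[O-])cc1` goes to the atoms that carry the change. As drawn, from left to right, this step is a 1,3-dipolar cycloaddition of a nitrile ylide to an alkyne. Partner A is `[CH2-:7][N+:1]#[C:6]c1ccc([N+](=O)[O-])cc1`, which bears N1, C6 and C7, and partner B is `[CH:9]#[C:5]CC#N`, which bears C5 and C9. In partner A, C6 carries the aryl ring with its nitro group, N1 stands in the middle with a formal positive charge, and C7 is a methylene end with a formal negative charge. In partner B, C5 carries the cyanomethyl group and C9 is the terminal carbon of the triple bond. The drawn product shows C6-C5 and C7-C9 as two new bonds, and they close a five-membered ring of C5, C9, C7, N1 and C6. C5-C9 drops to a double bond, and the ring also holds a carbon-nitrogen double bond between N1 and C6. The cyano group and the nitro group stay untouched as drawn.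

The forecaster judged the ylide a strongly nucleophilic dipole with a high-lying filled orbital concentrated on C7, a placement that is probably mistaken, since in nitrile ylides that orbital spans both ends and is usually larger on the nitrile carbon, here C6. The forecaster reasoned from its premise that the main interaction should be donation from C7 into the empty orbital of the alkyne. The forecaster thought that the cyano group would lower that orbital only mildly because it stands one carbon removed from the triple bond. The larger coefficient of that orbital was thought to lie on the terminal carbon C9. C7 should therefore bond to C9 at the shorter distance, and C6 should approach C5 at the longer one. The forecaster pictured both new bonds forming in one concerted event with the two ends unequally advanced. The forecaster argued that the nitro group would delocalize the negative charge of the ylide and temper its nucleophilicity. The forecaster expected an early transition state because it judged the dipole very reactive and the step strongly exothermic. It inferred a figure for the barrier and a distance for each forming bond from these thoughts.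

The calculation starts from the same two molecules and ends its search at a structure with a single imaginary frequency of 379i cm-1, and the path runs in one stage. Two distances are the natural place to begin in that structure. The optimised geometry has C6-C5 measuring 2.45 Å at the transition state. The forecast of 2.60 Å for C6-C5 came out 0.15 Å too long, which counts as a hit. At the methylene end of partner A, the same geometry shows C7-C9 measuring 2.45 Å. The forecast of 2.20 Å for C7-C9 came out 0.25 Å too short. The closed ring supplies the yardstick for these distances, with C6-C5 measuring 1.49 Å at the product end of the path and C7-C9 measuring 1.50 Å. The motion across the saddle point involves both bonds: C6-C5 makes up 35% of the stretching of the two forming bonds in the imaginary mode, and C7-C9 makes up 65% of the stretching of the two forming bonds in the imaginary mode.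

Lengths give one measure of how far the two bonds have come and bond orders another; by bond order is meant the Wiberg bond order in the IAO basis, by charge the IAO charge, at B3LYP-D3(BJ)/def2-SVP. The calculation assigns a C6-C5 bond order of 0.19 at the transition state and a C7-C9 bond order of 0.22. C6-C5 has covered 18% of the way to its product bond order, and C7-C9 has covered 21% of the way to its product bond order. On average the two forming bonds stand at 20% of their change in bond order. The blind forecast that the transition state would be early holds: this is an early transition state. C7-C9 and C6-C5 are about equally far along at the transition state. Bonds already present in the partners belong to the same count, with a C5-C9 bond order of 2.65 at the transition state and a C7-N1 bond order of 1.47.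

The electron count between the partners comes next: partner A has given up 0.11 e of charge at the transition state, and partner B has taken up 0.11 e of charge at the transition state. At the methylene end, the calculation places -0.25 e on C7 at the reactant end of the path beside -0.22 e on C7 at the transition state. The atom it is bonding to has -0.20 e on C9 at the reactant end of the path beside -0.24 e on C9 at the transition state.

Energies come next: here the level is ωB97M-V/def2-TZVP//B3LYP-D3(BJ)/def2-SVP in the gas phase, energies are told in electronic energy and a barrier is measured from the separated molecules, save where something else is named. Partner A has the HOMO of partner A at -6.0 eV at B3LYP-D3(BJ)/def2-SVP and the LUMO of partner A at -2.6 eV at B3LYP-D3(BJ)/def2-SVP. Partner B has the HOMO of partner B at -8.1 eV at B3LYP-D3(BJ)/def2-SVP and the LUMO of partner B at 0.0 eV at B3LYP-D3(BJ)/def2-SVP. Across the two partners, the gap from the HOMO of partner B to the LUMO of partner A at B3LYP-D3(BJ)/def2-SVP, 5.5 eV, is smaller than the gap from the HOMO of partner A to the LUMO of partner B at B3LYP-D3(BJ)/def2-SVP, 6.0 eV. Reaching the geometry of the transition state has its price for each partner: the electronic distortion energy of partner A at B3LYP-D3(BJ)/def2-SVP in the gas phase, 9.7 kcal/mol, is larger than that of partner B, 7.4 kcal/mol. Against that price stands an electronic interaction energy of -15.2 kcal/mol between the two distorted partners at the transition state at B3LYP-D3(BJ)/def2-SVP in the gas phase. Over the whole step the calculation gives a reaction energy that comes to -98.4 kcal/mol in electronic energy between the separate, relaxed molecules of the two sides at ωB97M-V/def2-TZVP//B3LYP-D3(BJ)/def2-SVP in the gas phase. The climb itself comes last: level after level on the same structures (the saddle point and the minima on both sides, from B3LYP-D3(BJ)/def2-SVP), the barrier in electronic energy above the separated molecules in the gas phase reads 8.0 kcal/mol at B3LYP/6-31G(d), 3.0 kcal/mol at M06-2X/6-31G(d), 2.3 kcal/mol at PBE0-D3(BJ)/def2-TZVP and 4.7 kcal/mol at ωB97M-V/def2-TZVP. The blind forecast of 11.0 kcal/mol for the barrier in electronic energy above the separated molecules at ωB97M-V/def2-TZVP//B3LYP-D3(BJ)/def2-SVP in the gas phase came out 6.3 kcal/mol too high.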